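A ring of four reacting atoms stands at the saddle point of this step, and the reaction as drawn names them: `C[CH:4](C)[CH:6]=O.N/[CH:9]=[CH:8]\N>>C[CH:4](C)[CH:9](N)[CH:8](N)[CH:6]=O`. Read the left side with care. In the aldehyde, C6 carries the oxygen and is bonded to C4, the carbon with the two methyl groups. In the other molecule, C8 and C9 are joined by a double bond, and each carries an amino group. On the right side, C4 is bonded to C9, C6 is bonded to C8, and C4 and C6 share no bond. So C4-C6 breaks, C4-C9 and C6-C8 form, and C8-C9 drops to a single bond.

What has to be known before a barrier for this change can be quoted? First, where the structures come from. The saddle point and the minima on both sides were optimised at B3LYP-D3(BJ)/def2-SVP, and every other level here is a single point on those structures. That leaves a plain question open: what does the barrier become at B3LYP/def2-SVP, at M06-2X/def2-TZVP and at ωB97M-V/def2-TZVP? In which direction does each shift go, and by how much?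

What follows is electronic energy at B3LYP-D3(BJ)/def2-SVP in the gas phase wherever nothing else is named, with each barrier counted from the separated molecules. Take the level that keeps the basis set. Set against B3LYP-D3(BJ)/def2-SVP, B3LYP/def2-SVP//B3LYP-D3(BJ)/def2-SVP raises the barrier, counted from the separated molecules, by 8.4 kcal/mol, both in electronic energy in the gas phase. The next level has another functional and another basis set in its name. Set against B3LYP-D3(BJ)/def2-SVP, M06-2X/def2-TZVP//B3LYP-D3(BJ)/def2-SVP raises the barrier, counted from the separated molecules, by 6.2 kcal/mol, both in electronic energy in the gas phase. The remaining level keeps that basis set and names a functional of its own. Set against B3LYP-D3(BJ)/def2-SVP, ωB97M-V/def2-TZVP//B3LYP-D3(BJ)/def2-SVP raises the barrier, counted from the separated molecules, by 6.1 kcal/mol, both in electronic energy in the gas phase.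

Shifts are differences, and a sceptic still has to ask for the heights themselves. Which barrier stands at each level? Keeping the structures of the saddle point and of the minima on both sides as B3LYP-D3(BJ)/def2-SVP gave them, the barrier in electronic energy above the separated molecules in the gas phase is 47.7 kcal/mol at B3LYP-D3(BJ)/def2-SVP, 56.1 kcal/mol at B3LYP/def2-SVP, 53.9 kcal/mol at M06-2X/def2-TZVP and 53.8 kcal/mol at ωB97M-V/def2-TZVP.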